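What sits on the reacting atoms? In `C[N:7]=[N+:5]=[N-:4]` a methyl group is attached to N7, and N4 is the open end of the azide chain. In `C[C:2]#[C:8]C1CCC1` C2 bears a methyl group and C8 bears a cyclobutyl ring. The step as drawn is `C[N:7]=[N+:5]=[N-:4].C[C:2]#[C:8]C1CCC1>>C[n:7]1[n:5][n:4][c:2](C)[c:8]1C1CCC1`.

As drawn, from left to right, this step is a 1,3-dipolar cycloaddition of an azide to an alkyne.

Two new bonds form, N7-C8 and N4-C2. What can be inferred before any number is at hand? From the structures one would expect a step that releases much energy. The forecaster reasoned that two new sigma bonds should replace two pi bonds and that the new ring should add stabilisation. The forecaster expected the barrier to come from bending both linear partners toward the ring. It assumed that neither partner would narrow the orbital gap, so the step should be slow. It judged that the secondary group on the alkyne should push the barrier upward.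

A barrier means nothing until its convention is fixed: the level is ωB97M-V/def2-TZVP//B3LYP-D3(BJ)/def2-SVP in the gas phase, the energies are given in electronic energy and a barrier is counted from the separated molecules, unless something else is named. How high, then, is the saddle point? The calculation gives a barrier that comes to 20.6 kcal/mol above the separated molecules, in electronic energy at ωB97M-V/def2-TZVP//B3LYP-D3(BJ)/def2-SVP in the gas phase.

The blind forecast of 28.0 kcal/mol for the barrier in electronic energy above the separated molecules at ωB97M-V/def2-TZVP//B3LYP-D3(BJ)/def2-SVP in the gas phase was 7.4 kcal/mol too high.

Is that the number to trust? The answer depends on what is counted. Zero-point energy is the first thing to ask about, and with it the step has a barrier that comes to 21.4 kcal/mol above the separated molecules, in electronic energy with zero-point energy at ωB97M-V/def2-TZVP//B3LYP-D3(BJ)/def2-SVP in the gas phase. Enthalpy brings a barrier that comes to 20.9 kcal/mol above the separated molecules, in enthalpy at ωB97M-V/def2-TZVP//B3LYP-D3(BJ)/def2-SVP in the gas phase. Free energy is the next question, and here the step shows a barrier that comes to 34.2 kcal/mol above the separated molecules, in free energy (harmonic, 1 atm) at ωB97M-V/def2-TZVP//B3LYP-D3(BJ)/def2-SVP in the gas phase.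

What of the soft vibrations? The treatment of low modes after Grimme gives each vibration an entropy between that of a harmonic oscillator and that of a free rotor, closer to the rotor the softer the vibration, while zero-point energy and enthalpy stay harmonic. This treatment yields a barrier that comes to 34.3 kcal/mol above the separated molecules, in free energy (low modes after Grimme, 1 atm) at ωB97M-V/def2-TZVP//B3LYP-D3(BJ)/def2-SVP in the gas phase.

The standard state remains open. The harmonic treatment now yields a barrier that comes to 32.3 kcal/mol above the separated molecules, in free energy (harmonic, 1 M) at ωB97M-V/def2-TZVP//B3LYP-D3(BJ)/def2-SVP in the gas phase. The treatment of low modes then brings a barrier that comes to 32.5 kcal/mol above the separated molecules, in free energy (low modes after Grimme, 1 M) at ωB97M-V/def2-TZVP//B3LYP-D3(BJ)/def2-SVP in the gas phase.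

All of these start from the separated molecules, so is that the right zero? The two partners also form a complex. Counted from it, the step has a barrier that comes to 25.2 kcal/mol above the complex of the two partners, in electronic energy at ωB97M-V/def2-TZVP//B3LYP-D3(BJ)/def2-SVP in the gas phase. In free energy the same zero gives a barrier that comes to 26.6 kcal/mol above the complex of the two partners, in free energy (low modes after Grimme, 1 M) at ωB97M-V/def2-TZVP//B3LYP-D3(BJ)/def2-SVP in the gas phase. Counted from the complex of the two partners the barrier in electronic energy at B3LYP-D3(BJ)/def2-SVP in the gas phase is 6.3 kcal/mol higher than counted from the separated molecules. One caution: in a basis of this size each partner borrows the other's basis functions once the two are close, which lowers the complex and the transition state by a few kcal/mol against the separated molecules (basis-set superposition).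

Where does the step lead? The step has a -73.6 kcal/mol reaction energy between the separate, relaxed molecules of the two sides, in electronic energy at ωB97M-V/def2-TZVP//B3LYP-D3(BJ)/def2-SVP in the gas phase.

The blind forecast of -60.0 kcal/mol for the reaction energy in electronic energy between the separate, relaxed molecules of the two sides at ωB97M-V/def2-TZVP//B3LYP-D3(BJ)/def2-SVP in the gas phase was 13.6 kcal/mol too high.

The path has a -69.0 kcal/mol reaction energy between the minima at the two ends of the path, in electronic energy at ωB97M-V/def2-TZVP//B3LYP-D3(BJ)/def2-SVP in the gas phase. The same path shows a -66.3 kcal/mol reaction energy between the minima at the two ends of the path, in electronic energy at B3LYP-D3(BJ)/def2-SVP in the gas phase.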